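`C[C:3](C)=[N+:8]=[CH-:7].C#[CH:1]`

Two methyl groups sit on C3 and one hydrogen sits on C7, the two ends of a three-atom chain with N8 between them, in the reaction as drawn: `C[C:3](C)=[N+:8]=[CH-:7].C#[CH:1]>>C#[C:1][C:3](C)(C)[N:8]=[CH2:7]`. What changes in this step is this: a carbon-carbon bond forms, a carbon-hydrogen bond forms, a carbon-hydrogen bond breaks and a carbon-nitrogen double bond becomes a single bond; the class of this step holds steps that start from two molecules, taken from a public data set and computed anew, that share one pattern of such changes with it. The class takes in which changing bonds share an atom and leaves out all else in a structure; in size the members go up to 9 non-hydrogen atoms.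

The molecule `C[C:3](C)=[N+:8]=[CH-:7]` has two double bonds that share N8, one to C3 and one to C7. N8 carries a formal positive charge and C7 a formal negative charge. C3 bears no hydrogen and no formal charge. The other molecule, `C#[CH:1]`, is ethyne, a carbon-carbon triple bond with one hydrogen on each carbon; C1 is one of these carbons and H1 its hydrogen. C1-H1 breaks, and each of its two atoms ends in a new bond to the chain: C3-C1 forms at the end that bears the methyl groups, and C7-H1 forms at the other end. C3-N8 drops to a single bond in the same step. The product `C#[C:1][C:3](C)(C)[N:8]=[CH2:7]` carries no formal charges. Its new carbon-carbon bond joins C3 to C1: C3 now bears the two methyl groups, N8 and the ethynyl group, and C1 bears C3 where H1 stood. C7 now bears two hydrogens, the former H1 among them, and is a methylene end on N8, which has a single bond to C3 and a double bond to C7.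

In this class two molecules meet at the saddle point; its barriers here are measured from the separated molecules, at B3LYP-D3(BJ)/def2-SVP, on that level's own geometries and harmonic frequencies, each gas ideal at 1 atm, 298.15 K. From electronic to Gibbs free energy a barrier adds three changes: zero-point energy, thermal enthalpy, and entropy times minus the temperature. This step's barrier: 11.4 kcal/mol in electronic energy, 22.2 kcal/mol in free energy; the correction is +10.8 kcal/mol. At the saddle point the two partners travel and tumble as one body; the free motion that is lost shows in the entropy term, +11.6 kcal/mol by itself. 47 steps counted for the class: a median correction of +9.7 kcal/mol, four in five between +8.0 kcal/mol and +11.7 kcal/mol; this step's correction lies inside that range. Adding 9.7 kcal/mol to the electronic barrier of each of these steps gave the one in free energy to within 2.0 kcal/mol in at least four cases in five: the margin to keep. On this step the rule predicts 21.1 kcal/mol, the calculation finds 22.2 kcal/mol, 1.1 kcal/mol away, inside the margin.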